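`Cc1ccc([N:1]=[N+:6]=[N-:8])cc1.C1[CH:2]=[CH:5]1`

Student: When someone quotes the barrier of this azide step, which number do they mean?

Tutor: Start with the drawing. On the left, a benzene ring carries a methyl group opposite an azide chain. N1 is bonded to the ring, N6 bears the formal plus charge and N8 the formal minus charge. The partner is a three-membered carbon ring with a double bond between C2 and C5; each of these carbons carries one hydrogen, and the third ring atom is a methylene. The whole step reads `Cc1ccc([N:1]=[N+:6]=[N-:8])cc1.C1[CH:2]=[CH:5]1>>Cc1ccc([N:1]2[N:6]=[N:8][C@@H:5]3C[C@H:2]23)cc1`.

N1-C2 forms and N8-C5 forms. N1-N6 drops to a single bond, and C2-C5 drops to a single bond. The product carries a five-membered ring fused to the three-membered ring.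

The step drawn here, read from left to right, is a 1,3-dipolar cycloaddition of an azide to an alkene.

How high is the barrier of this step, then? And what changes when we change the kind of energy or the zero of the count?

What follows is electronic energy at ωB97M-V/def2-TZVP on geometries from B3LYP-D3(BJ)/def2-SVP in the gas phase wherever nothing else is named, with each barrier counted from the separated molecules. On that convention the step has a 14.3 kcal/mol barrier in electronic energy above the separated molecules at ωB97M-V/def2-TZVP//B3LYP-D3(BJ)/def2-SVP in the gas phase.

Zero-point energy is the next kind, and the step now shows a 15.3 kcal/mol barrier in electronic energy with zero-point energy above the separated molecules at ωB97M-V/def2-TZVP//B3LYP-D3(BJ)/def2-SVP in the gas phase. Going from electronic energy to electronic energy with zero-point energy at B3LYP-D3(BJ)/def2-SVP in the gas phase moves the barrier, counted from the separated molecules, by 0.9 kcal/mol, which counts as about the same.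

Enthalpy brings a 14.7 kcal/mol barrier in enthalpy above the separated molecules at ωB97M-V/def2-TZVP//B3LYP-D3(BJ)/def2-SVP in the gas phase. Going from electronic energy to enthalpy at B3LYP-D3(BJ)/def2-SVP in the gas phase moves the barrier, counted from the separated molecules, by 0.4 kcal/mol, which counts as about the same.

Now comes free energy, where the calculation gives a 26.6 kcal/mol barrier in free energy (harmonic, 1 atm) above the separated molecules at ωB97M-V/def2-TZVP//B3LYP-D3(BJ)/def2-SVP in the gas phase. Going from electronic energy to free energy (harmonic, 1 atm) at B3LYP-D3(BJ)/def2-SVP in the gas phase raises the barrier, counted from the separated molecules, by 12.2 kcal/mol.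

The treatment of the low modes is a further choice, and it brings a 27.3 kcal/mol barrier in free energy (low modes after Grimme, 1 atm) above the separated molecules at ωB97M-V/def2-TZVP//B3LYP-D3(BJ)/def2-SVP in the gas phase.

What about the standard state? A standard state is the reference at which a free energy is quoted, and for dissolved molecules that reference is a fixed concentration. On a molar footing the harmonic treatment gives a 24.7 kcal/mol barrier in free energy (harmonic, 1 M) above the separated molecules at ωB97M-V/def2-TZVP//B3LYP-D3(BJ)/def2-SVP in the gas phase. The low-mode treatment on that footing gives a 25.4 kcal/mol barrier in free energy (low modes after Grimme, 1 M) above the separated molecules at ωB97M-V/def2-TZVP//B3LYP-D3(BJ)/def2-SVP in the gas phase.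

From where else can the count begin? A second zero gives an 18.3 kcal/mol barrier in electronic energy above the complex of the two partners at ωB97M-V/def2-TZVP//B3LYP-D3(BJ)/def2-SVP in the gas phase. The low-mode free energy from that zero comes to a 20.1 kcal/mol barrier in free energy (low modes after Grimme, 1 atm) above the complex of the two partners at ωB97M-V/def2-TZVP//B3LYP-D3(BJ)/def2-SVP in the gas phase.

How far apart do the two zeros lie?

Counted from the complex of the two partners the barrier in electronic energy at B3LYP-D3(BJ)/def2-SVP in the gas phase is 5.1 kcal/mol higher than counted from the separated molecules. Keep basis-set superposition in mind: with a double-zeta basis, partners that sit close use each other's basis functions, so the complex and the saddle point both come out a few kcal/mol too low relative to the separated molecules.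

Where does the step lead? The path ends at the fused product `Cc1ccc(N2N=N[C@@H]3C[C@@H]32)cc1`.

The step shows a reaction energy in electronic energy between the minima at the two ends of the path at ωB97M-V/def2-TZVP//B3LYP-D3(BJ)/def2-SVP in the gas phase that comes to -52.6 kcal/mol.

The geometry level gives a reaction energy in electronic energy between the minima at the two ends of the path at B3LYP-D3(BJ)/def2-SVP in the gas phase that comes to -48.8 kcal/mol.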